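In `C/[N:2]=[CH:6]\C.[H]/N=[C:1](/C)[NH2:4]>>[H]/N=[C:1](/C)[N:2](C)[CH:6](C)[NH2:4]`, C6-N4 forms, N2-C1 forms, C1-N4 breaks and C6-N2 drops to a single bond. Read across the drawing, the amino nitrogen N4 starts on C1 and ends on C6, while N2 stays bonded to C6 and takes up C1 as a new neighbour. In the product, C6 carries N2, N4, a methyl group and a hydrogen, and C1 carries N2 in place of N4. The amino group keeps both its hydrogens as drawn, and the imino group and the methyl group on C1 stay where they are. At the saddle point the reacting atoms C1, N2, C6 and N4 form a ring of four atoms.

That saddle point and the minima on both sides were optimised at B3LYP-D3(BJ)/def2-SVP. Every other level here is a single point on those geometries. How high does the saddle point stand above the separated molecules? And how far does that number differ from one level to another on this one set of geometries? For the energies that come now, the level is B3LYP-D3(BJ)/def2-SVP in the gas phase and the energies are given in electronic energy, unless something else is named; a barrier is counted from the separated molecules.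

The differences come first, beginning with the level whose name carries the same basis set. Going from B3LYP-D3(BJ)/def2-SVP to B3LYP/def2-SVP//B3LYP-D3(BJ)/def2-SVP, in electronic energy in the gas phase, raises the barrier, counted from the separated molecules, by 7.6 kcal/mol. The next level has another functional and another basis set in its name. Going from B3LYP-D3(BJ)/def2-SVP to M06-2X/def2-TZVP//B3LYP-D3(BJ)/def2-SVP, in electronic energy in the gas phase, raises the barrier, counted from the separated molecules, by 2.2 kcal/mol.

Now the barriers themselves, beginning with the level of the geometries. The calculation gives a 48.2 kcal/mol barrier in electronic energy above the separated molecules at B3LYP-D3(BJ)/def2-SVP in the gas phase. The first single point yields a 55.8 kcal/mol barrier in electronic energy above the separated molecules at B3LYP/def2-SVP//B3LYP-D3(BJ)/def2-SVP in the gas phase. The second single point yields a 50.4 kcal/mol barrier in electronic energy above the separated molecules at M06-2X/def2-TZVP//B3LYP-D3(BJ)/def2-SVP in the gas phase.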